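A: Read it off the drawing, `CO[C:4]([O:3][C@H:6](C(C)C)[CH:8]=[CH2:2])=[CH2:7]`. C4 carries a methoxy group, the oxygen O3 and the methylene end C7. C6 bears an isopropyl group and the vinyl unit made of C8 and C2.
B: Which bonds must change to reach `CO[C:4](=[O:3])[CH2:7][CH2:2]/[CH:8]=[CH:6]/C(C)C`?
A: C7-C2 forms and O3-C6 breaks. C4-O3 rises to a double bond, C6-C8 rises to a double bond, C7-C4 drops to a single bond, and C8-C2 drops to a single bond. The reacting atoms form a ring of six atoms at the transition state, a chair.
B: What would one expect for the climb, from the structures alone?
A: The forecaster reasoned that the methoxy group on C4 should feed the forming carbonyl and steady the partly broken carbon-oxygen bond. It thought that the isopropyl-bearing C6 would stabilise positive character at the breaking end. The barrier was expected to lie under that of an unsubstituted parent rearrangement.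
B: And the energy of the whole step?
A: The forecaster argued that a ketene acetal double bond and an ether bond would be traded for a strong ester carbonyl and a new carbon-carbon bond. It expected the internal trans alkene to add to the driving force.
B: Fix the convention.
A: For everything that comes now, the level is ωB97M-V/def2-TZVP//B3LYP-D3(BJ)/def2-SVP in the gas phase and the energies are given in electronic energy, unless something else is named; a barrier is counted from the reactant at its lowest located minimum.
B: How high is the saddle point?
A: The calculation finds a barrier in electronic energy above the reactant at its lowest located minimum at ωB97M-V/def2-TZVP//B3LYP-D3(BJ)/def2-SVP in the gas phase that comes to 23.5 kcal/mol. The blind forecast of 26.0 kcal/mol for the barrier in electronic energy above the reactant at its lowest located minimum at ωB97M-V/def2-TZVP//B3LYP-D3(BJ)/def2-SVP in the gas phase came out 2.5 kcal/mol too high.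
B: Which number do other levels give on the same geometries?
A: Side by side, the barrier in electronic energy above the reactant at its lowest located minimum in the gas phase, always with the saddle point and the minima on both sides as optimised at B3LYP-D3(BJ)/def2-SVP, comes to 18.4 kcal/mol at B3LYP-D3(BJ)/def2-SVP, 23.7 kcal/mol at M06-2X/6-31G(d), 24.2 kcal/mol at M06-2X/def2-TZVP, 23.3 kcal/mol at ωB97X-D/def2-TZVP and 23.5 kcal/mol at ωB97M-V/def2-TZVP. Against the geometry's own level, in electronic energy in the gas phase, the change from B3LYP-D3(BJ)/def2-SVP to M06-2X/6-31G(d)//B3LYP-D3(BJ)/def2-SVP raises the barrier, counted from the reactant at its lowest located minimum, by 5.3 kcal/mol. With the other basis, in electronic energy in the gas phase, the change from B3LYP-D3(BJ)/def2-SVP to M06-2X/def2-TZVP//B3LYP-D3(BJ)/def2-SVP raises the barrier, counted from the reactant at its lowest located minimum, by 5.8 kcal/mol. Likewise, in electronic energy in the gas phase, the change from B3LYP-D3(BJ)/def2-SVP to ωB97X-D/def2-TZVP//B3LYP-D3(BJ)/def2-SVP raises the barrier, counted from the reactant at its lowest located minimum, by 4.9 kcal/mol.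
B: And from reactant to product?
A: The computed result is a -35.2 kcal/mol reaction energy in electronic energy between the separate, relaxed molecules of the two sides at ωB97M-V/def2-TZVP//B3LYP-D3(BJ)/def2-SVP in the gas phase. On that quantity, the blind forecast of -22.0 kcal/mol for the reaction energy in electronic energy between the separate, relaxed molecules of the two sides at ωB97M-V/def2-TZVP//B3LYP-D3(BJ)/def2-SVP in the gas phase came out 13.2 kcal/mol too high.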